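Notes to self on the fragmentation of `[NH2:1][CH2:6][CH:5]=[O:3]`. Start with the bookkeeping of bonds. C5-H5 breaks, N1-H1 breaks and C6-C5 breaks, while H1-H5 forms. That is three bonds lost and one new bond made in the same step. Written with labels, the reaction is `[CH:5](=[O:3])[CH2:6][NH2:1]>>[O+:3]#[C-:5].[NH:1]=[CH2:6].[H][H]`.

Reading the reactant `[CH:5](=[O:3])[CH2:6][NH2:1]`: C5 is the aldehyde carbon, carrying H5 and the double bond to O3. C6 is the methylene carbon next to it, and N1 is the amine nitrogen on C6, carrying H1. Once C6-C5 breaks, the molecule comes apart on either side of that bond. The C5 and O3 pair leaves as `[C-]#[O+]`, where C5-O3 rises to a triple bond. The C6 and N1 pair is left as `[CH2:6]=[NH:1]`, where C6-N1 rises to a double bond. The two hydrogens, one from each end, pair up as `[H][H]`. So one molecule gives three.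

At the saddle point the reacting atoms form a ring of five atoms: H5, C5, C6, N1 and H1. H1-H5 is the link that closes it.

The saddle point and the minima on both sides of it were optimised at B3LYP-D3(BJ)/def2-SVP. The other levels are single points on those structures. Open questions for these notes: how high is the barrier at the level of the geometries, and how does the number move when the level is changed?

Convention, so I do not trip over it when rereading: energies are given in electronic energy at B3LYP-D3(BJ)/def2-SVP in the gas phase, unless something else is named, and a barrier is counted from the minimum at the reactant end of the path.

For the climb to the saddle point the calculation gives a 66.9 kcal/mol barrier in electronic energy above the minimum at the reactant end of the path at B3LYP-D3(BJ)/def2-SVP in the gas phase. For the energy change across the whole step it gives a reaction energy of 36.5 kcal/mol in electronic energy between the minima at the two ends of the path at B3LYP-D3(BJ)/def2-SVP in the gas phase.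

Now the same functional with the dispersion term left off. The calculation gives a 68.0 kcal/mol barrier in electronic energy above the minimum at the reactant end of the path at B3LYP/def2-SVP//B3LYP-D3(BJ)/def2-SVP in the gas phase. The reaction energy here comes out as a reaction energy of 35.3 kcal/mol in electronic energy between the minima at the two ends of the path at B3LYP/def2-SVP//B3LYP-D3(BJ)/def2-SVP in the gas phase. On the role of that term, at B3LYP-D3(BJ)/def2-SVP, in electronic energy, the D3(BJ) dispersion term lowers the barrier, counted from the minimum at the reactant end of the path, by 1.1 kcal/mol.

Next the other functional, with the other basis set. The calculation gives a 71.6 kcal/mol barrier in electronic energy above the minimum at the reactant end of the path at ωB97M-V/def2-TZVP//B3LYP-D3(BJ)/def2-SVP in the gas phase. Alongside it stands a reaction energy of 32.2 kcal/mol in electronic energy between the minima at the two ends of the path at ωB97M-V/def2-TZVP//B3LYP-D3(BJ)/def2-SVP in the gas phase. As for the shift, going from B3LYP-D3(BJ)/def2-SVP to ωB97M-V/def2-TZVP//B3LYP-D3(BJ)/def2-SVP, in electronic energy in the gas phase, raises the barrier, counted from the minimum at the reactant end of the path, by 4.7 kcal/mol.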